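`CC(C)(C)O/[CH:4]=[CH:5]\[O:6][CH2:8][C:1]#[CH:9]`

Notes to self: read the drawing before touching any energy. C4 carries a tert-butoxy group and is double-bonded to C5. C5 carries O6, and O6 carries the methylene carbon C8. C8 sits on the alkyne carbon C1, and C1 is triple-bonded to the terminal carbon C9. Going C4, C5, O6, C8, C1, C9 gives a chain of six atoms, with the tert-butoxy group on its first atom.

Here is the step as drawn: `CC(C)(C)O/[CH:4]=[CH:5]\[O:6][CH2:8][C:1]#[CH:9]>>CC(C)(C)O[C@@H:4]([CH:9]=[C:1]=[CH2:8])[CH:5]=[O:6]`.

Comparing the two sides: C4-C9 forms and O6-C8 breaks. C5-O6 rises to a double bond, C4-C5 drops to a single bond, C8-C1 rises to a double bond and C1-C9 drops to a double bond.

The step drawn here, read from left to right, is a propargyl Claisen-type [3,3]-sigmatropic rearrangement to an allene.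

The forecaster reasoned that the electrons would move in a single cycle with no plausible intermediate, so the path should run in one stage. The forecaster argued that the tert-butoxy group should stabilise positive character building at C4 as O6-C8 lengthened. It also expected C9 to resist bending out of linearity, so C4-C9 should stay long while O6-C8 stretched. The forecaster concluded that O6-C8 would change before C4-C9. The forecaster judged that a carbon-oxygen pi bond would replace an alkyne pi bond and that the step would release energy; it concluded that the transition state should be central. The forecaster thought that the poor bending of the alkyne terminus would make this shift harder than the allyl version, and that the alkoxy group on C4 would give only a small reduction.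

Now the calculation. Energies are given in electronic energy at B3LYP-D3(BJ)/def2-SVP in the gas phase, unless something else is named, and a barrier is counted from the minimum at the reactant end of the path. By bond order is meant the Wiberg bond order in the IAO basis, by charge the IAO charge.

Where does the transition state lie? The transition state lies at 35% of the stretch of the path in which the bonds change. The bonds to look at there are C4-C9 and O6-C8: 35% into the stretch of the path in which the bonds change, the electronic energy at B3LYP-D3(BJ)/def2-SVP in the gas phase stands at 26.4 kcal/mol above the minimum at the reactant end of the path; C4-C9 is 2.47 Å long (bond order 0.20), O6-C8 is 1.97 Å long (0.41). On position, the blind forecast that the transition state would be central does not hold: the two forming and breaking bonds have made 39% of their change in bond order at the transition state, on average: by that measure (under 40% early, over 60% late) it is early; where it lies on the way, in per cent of the stretch, is another measure.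

How high is the climb? The calculation gives a barrier of 33.3 kcal/mol in electronic energy above the minimum at the reactant end of the path at ωB97M-V/def2-TZVP//B3LYP-D3(BJ)/def2-SVP in the gas phase. The path's own energies give a barrier of 26.4 kcal/mol in electronic energy above the minimum at the reactant end of the path at B3LYP-D3(BJ)/def2-SVP in the gas phase. The blind forecast of 30.0 kcal/mol for the barrier in electronic energy above the minimum at the reactant end of the path at B3LYP-D3(BJ)/def2-SVP in the gas phase was 3.6 kcal/mol too high.

Do C4-C9 and O6-C8 change together or one after the other? The blind forecast that O6-C8 would change before C4-C9 along the path holds: along the path C4-C9 lags behind O6-C8. In numbers, O6-C8 is half changed at 31% of the stretch of the path in which the bonds change, and C4-C9 is half changed at 63% of that stretch. The blind forecast that the path would run in one stage holds: along the path the bonds change in one stage.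

C4-C9 and O6-C8 again: 74% into the stretch of the path in which the bonds change, the electronic energy at B3LYP-D3(BJ)/def2-SVP in the gas phase stands at 12.9 kcal/mol above the minimum at the reactant end of the path; C4-C9 is 1.98 Å long (bond order 0.61), O6-C8 is 2.40 Å long (0.08). At 74% of that stretch the path is not yet at its end: the energy there lies 33.2 kcal/mol above the minimum at the product end of the path. The step has a -20.3 kcal/mol reaction energy in electronic energy between the minima at the two ends of the path at B3LYP-D3(BJ)/def2-SVP in the gas phase.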